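What happens when this sulfide meets this ketone with a bromine on it, and how high is the climb?

Let us take it slowly and start with what the drawing tells us. In `C[S:3]Cc1ccc(F)cc1`, S3 carries a methyl group and a benzyl group whose ring bears fluorine. In `CC(=O)[CH2:6][Br:2]`, C6 is a methylene carbon that carries Br2 and is joined to the carbonyl carbon of the ketone. The whole reaction as drawn is `C[S:3]Cc1ccc(F)cc1.CC(=O)[CH2:6][Br:2]>>CC(=O)[CH2:6][S@+:3](C)Cc1ccc(F)cc1.[Br-:2]`. Compare the two sides and you can name the bonds that change: S3-C6 forms and C6-Br2 breaks. On the right, S3 is bonded to three carbons and has a formal positive charge, and Br2 stands alone as an anion.

As drawn, from left to right, this step is a bimolecular alkylation of a sulfide by an alkyl halide to a sulfonium salt.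

Now think about what someone with only these structures might reason. The forecaster pictured S3 attacking C6 and pushing out bromide. It reasoned that bromide should leave readily and that the carbonyl group next to C6 should help lower the barrier. It also thought that the step should still cost energy, since a neutral pair would become an ion pair. The forecaster concluded that the step should be accessible but not trivial. The forecaster reasoned that charge would appear only as the bonds change, so the transition state should be late. It argued that in a displacement like this the two bonds should change together, with neither one leading. The path was expected to run in one smooth stage through one transition state, with no intermediate.

Now we can turn to the calculation: the level is B3LYP-D3(BJ)/ma-def2-SVP (with p functions on hydrogen) in a conductor-like polarizable continuum model of acetonitrile and the energies are given in electronic energy, unless something else is named; a barrier is counted from the complex of the two partners; the geometries were optimised in that medium too. The bond orders are of Wiberg's kind, in the IAO basis.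

Keep your eye on S3, C6 and Br2 as we walk along the path. At 2% of the stretch of the path in which the bonds change the electronic energy at B3LYP-D3(BJ)/ma-def2-SVP (with p functions on hydrogen) in a conductor-like polarizable continuum model of acetonitrile is 3.7 kcal/mol above the complex of the two partners, with S3-C6 at 2.92 Å (bond order 0.05), C6-Br2 at 2.02 Å (0.89).

Where does the transition state lie? The transition state comes at 48% of the stretch of the path in which the bonds change. The blind forecast that the transition state would be late does not hold: the two forming and breaking bonds have made 47% of their change in bond order at the transition state, on average: by that measure (under 40% early, over 60% late) it is central; where it lies on the way, in per cent of the stretch, is another measure.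

The atoms to read next are again S3, C6 and Br2. At 50% of the stretch of the path in which the bonds change the electronic energy at B3LYP-D3(BJ)/ma-def2-SVP (with p functions on hydrogen) in a conductor-like polarizable continuum model of acetonitrile is 12.3 kcal/mol above the complex of the two partners, with S3-C6 at 2.42 Å (bond order 0.41), C6-Br2 at 2.49 Å (0.43). The point at 50% of that stretch is not the path's end: its energy stands 21.6 kcal/mol above the minimum at the product end of the path. The step has a reaction energy of -9.3 kcal/mol in electronic energy between the minima at the two ends of the path at B3LYP-D3(BJ)/ma-def2-SVP (with p functions on hydrogen) in a conductor-like polarizable continuum model of acetonitrile. The blind forecast that the step would cost energy does not hold at this level: between these minima the step runs downhill.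

How high is the barrier, then? The calculation gives a barrier of 19.0 kcal/mol in electronic energy above the complex of the two partners at ωB97M-V/def2-TZVP//B3LYP-D3(BJ)/ma-def2-SVP (with p functions on hydrogen) in a conductor-like polarizable continuum model of acetonitrile. Beside it stands a barrier of 12.3 kcal/mol in electronic energy above the complex of the two partners at B3LYP-D3(BJ)/ma-def2-SVP (with p functions on hydrogen) in a conductor-like polarizable continuum model of acetonitrile. The blind forecast of 17.0 kcal/mol for the barrier in electronic energy above the complex of the two partners at B3LYP-D3(BJ)/ma-def2-SVP (with p functions on hydrogen) in a conductor-like polarizable continuum model of acetonitrile came out 4.7 kcal/mol too high.

Concerning the profile as a whole, the blind forecast that the path would run in one stage holds: the path runs in one stage.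

Do the two bonds change together or one after the other? The forecast that the two bonds would change together along the path has the changes in bond order leaning slightly against it: they put the breaking of C6-Br2 ahead of the forming of S3-C6, though not by enough on every measure for a firm call.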